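In `COC(=O)[C:7]#[N+:4][S-:9].C1CC[C:3](=[O:8])C1>>COC(=O)[C:7]1=[N:4][S:9][O:8][C:3]12CCCC2`, a methyl ester group sits on C7, the carbon end of the chain C7, N4, S9, and the ester carbon is the one neighbour C7 has beside N4. N4 carries a formal positive charge, and S9, the other end of the chain, carries a formal negative charge and bears N4 alone. The second molecule, `[O:8]=[C:3]1CCCC1`, is cyclopentanone: C3 holds O8 by a double bond and stands in a five-membered carbon ring, with a methylene group on either side of it. O8 bears nothing beyond C3. As drawn, from left to right, this step is a 1,3-dipolar cycloaddition of a nitrile sulfide to a carbonyl group. This way round is one of two ways in which these two partners could add; calculation alone does not settle which way such partners take in an experiment. Two bonds form. C7-C3 joins the carbon end of the chain to the carbonyl carbon, and S9-O8 joins the sulfur end to the carbonyl oxygen. C3-O8 drops to a single bond, and C7-N4, drawn triple in the reactant, is drawn double in `COC(=O)[C:7]1=[N:4][S:9][O:8][C:3]12CCCC2`. Neither N4 nor S9 carries a formal charge in that structure. The new five-membered ring holds C7, N4, S9, O8 and C3, and C3 is now a spiro centre, common to this ring and the carbon ring. B3LYP-D3(BJ)/def2-SVP for energies, geometries and harmonic frequencies alike, ideal gases at 298.15 K and 1 atm each; in this class two molecules meet at the saddle point, and barriers count from the separated molecules. A Gibbs free energy of activation adds to the electronic barrier the changes in zero-point energy, thermal enthalpy and, times minus the temperature, entropy. This step has an electronic barrier of 17.5 kcal/mol; in free energy it stands at 31.5 kcal/mol: a correction of +14.0 kcal/mol. +13.5 kcal/mol is the entropy term by itself: where two molecules moved and turned freely, one unit does so at the saddle point, and the rest has become vibration. +13.8 kcal/mol is the median correction over 52 of the class's steps, and +12.3 kcal/mol to +15.1 kcal/mol holds four in five of them; the step told here lies inside that range. A margin of 1.5 kcal/mol around the electronic barrier plus 13.8 kcal/mol took in at least four in five of these steps: keep it for a further step. Applied here the rule yields 31.3 kcal/mol, the calculation 31.5 kcal/mol; that leaves 0.2 kcal/mol, which is inside the margin.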